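The forecaster could see the drawn structures, the list of bonds that change, and the method to be used; no energy, length or bond order of the calculation was visible to it. The structures say this much. In the reactant `C[NH:7][CH2:2][NH:1][N:8]=O` a methylene carbon, C2, links two nitrogen atoms. One of them, N7, carries a methyl group and a hydrogen. The other, N1, carries a hydrogen and the nitroso group, whose nitrogen is N8. The products are `[NH:1]=[CH2:2]` and `C[NH:7][N:8]=O`. The nitroso group therefore ends up on N7, and the carbon atom stays with N1. In terms of bonds, N7-N8 forms, C2-N7 breaks and N1-N8 breaks, while C2-N1 rises to a double bond. The four reacting atoms N7, C2, N1 and N8 form a ring of four atoms at the transition state.

The forecaster pictured the lone pair on N7 attacking N8 while the lone pair on N1 pushed toward C2. It reasoned that the forming and the breaking bond at N8 would have to share that one atom at an acute angle. It thought that the nitroso group would have to distort to take up the incoming nitrogen. The forecaster argued that the two nitrogen lone pairs should ease the step, and that the conjugation given up on the N1 side would be regained on the N7 side. Its barrier was the one it judged typical of a four-centre shift that has to break a carbon-nitrogen single bond. For the geometry, the forecaster reasoned that C2-N7 should be stretched at the saddle point, since imine character at C2 would have to develop while the transfer was still incomplete. It expected N7-N8 to remain long, because the forecaster thought the small ring could close only once the old bonds had loosened. The forecaster judged bond making and bond breaking to be roughly balanced, so it expected a central transition state.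

The geometry of the saddle point comes next. The optimised structure has a single imaginary frequency of 511i cm-1. The new bond to the nitroso nitrogen is characterised by an N7-N8 distance of 1.82 Å at the transition state, to be set beside an N7-N8 distance of 1.32 Å at the product end of the path. On this distance, the blind forecast of 1.85 Å for N7-N8 at the transition state came out 0.03 Å too long, which counts as a hit. The carbon-nitrogen bond starts from a C2-N7 distance of 1.43 Å at the reactant end of the path, and the calculation finds a C2-N7 distance of 1.92 Å at the transition state. The forecast of 1.95 Å for C2-N7 came out 0.03 Å too long, which counts as a hit. The third bond of the ring goes from an N1-N8 distance of 1.33 Å at the reactant end of the path to an N1-N8 distance of 2.15 Å at the transition state. As for the motion across the saddle point, C2-N7 makes up 80% of the stretching of the three forming and breaking bonds in the imaginary mode.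

The height of the saddle point needs a convention: the level is M06-2X/def2-TZVP//B3LYP-D3(BJ)/def2-SVP in the gas phase and the energies are given in electronic energy, unless something else is named; a barrier is counted from the minimum at the reactant end of the path. Three functionals were applied to the same geometries: keeping the structures of the saddle point and of the minima on both sides as B3LYP-D3(BJ)/def2-SVP gave them, the barrier in electronic energy above the minimum at the reactant end of the path in the gas phase is 65.1 kcal/mol at B3LYP-D3(BJ)/def2-SVP, 70.1 kcal/mol at ωB97M-V/def2-TZVP and 72.4 kcal/mol at M06-2X/def2-TZVP. Against the last of these values, the blind forecast of 39.0 kcal/mol for the barrier in electronic energy above the minimum at the reactant end of the path at M06-2X/def2-TZVP//B3LYP-D3(BJ)/def2-SVP in the gas phase came out 33.4 kcal/mol too low. The two ends of the path are separated by a reaction energy of 19.2 kcal/mol in electronic energy between the minima at the two ends of the path at M06-2X/def2-TZVP//B3LYP-D3(BJ)/def2-SVP in the gas phase.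

What remains is the place of the saddle point along the path, which is read from bond orders; the charges are IAO charges and the bond orders are of Wiberg's kind, in the IAO basis, at B3LYP-D3(BJ)/def2-SVP. Bond by bond, N7-N8 has made 49% of its change in bond order at the transition state, C2-N7 has made 59% of its change in bond order, and N1-N8 has made 77% of its change in bond order. The bond between carbon and N1 shows a C2-N1 bond order of 1.51. In the mean, the three forming and breaking bonds have made 62% of their change in bond order on average. The blind forecast that the transition state would be central does not hold: this is a late transition state.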